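I start with what the forecaster could see. It had the drawn structures, the list of bonds that change, the method and the question. It had no computed number of any kind.

So I look at the same things. The reactant is `C[CH2:1][NH:4][C:2](N)=O`. C1 carries a methyl group, the hydrogen H1 and the nitrogen N4. N4 is joined to the carbonyl carbon C2. C2 carries an oxygen and an amino group. The products are `[H]/[N:4]=[CH:1]\C` and `N[CH:2]=O`. I read the changes off the drawing. C1-H1 breaks. C2-H1 forms. N4-C2 breaks. C1-N4 rises to a double bond. H1 goes from one carbon to the other, and the molecule falls into two fragments. The reacting atoms are C1, H1, C2 and N4. They close a ring of four atoms at the transition state.

Now the forecast, step by step. The forecaster reasoned that a ring this small would give the migrating hydrogen poor orbital overlap. It reasoned that the hydrogen would have to bridge two carbons separated by a single nitrogen. The barrier was therefore expected to be very high. The forecaster judged that the substituents would do little to help. It thought that the methyl group would give weak support to the developing imine carbon. It argued that the groups on C2 would help this carbon accept the hydrogen, but that the same groups would strengthen the amide bond that has to go. The forecaster assumed that the products would lie well above the reactant, and it inferred that the transition state should sit on the product side. The amide bond should then be strongly stretched at the saddle point. The hydrogen was expected to be close to the midpoint of its transfer, somewhat advanced toward C2, with its old bond stretched beyond a normal length.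

Those are the commitments. I move on to the calculation, geometry before energy.

I take the hydrogen's old bond. The optimised minimum has C1-H1 at 1.10 Å at the reactant end of the path. At the saddle point I find C1-H1 at 1.67 Å at the transition state. The forecast of 1.45 Å for C1-H1 was 0.22 Å too short.

I take the hydrogen's new bond. The saddle point has C2-H1 at 1.29 Å, and the path ends with C2-H1 at 1.12 Å at the product end of the path. Side by side, C1-H1 at the transition state, 1.67 Å, is longer than C2-H1, 1.29 Å.

I take the amide bond. It starts with N4-C2 at 1.38 Å at the reactant end of the path. The transition structure shows N4-C2 at 1.64 Å at the transition state. For this distance, the forecast of 1.95 Å for N4-C2 was 0.31 Å too long.

Lengths are settled. How far has each bond come? I need a convention here: by bond order is meant the Wiberg bond order in the IAO basis, by charge the IAO charge. For the old bond to hydrogen, C1-H1 has made 75% of its change in bond order at the transition state. For the new one, C2-H1 has made 64% of its change in bond order. For the amide bond, N4-C2 has made 42% of its change in bond order. The fourth bond of the ring has a bond order of 1.29 for C1-N4. Over the set, on average the three forming and breaking bonds stand at 60% of their change in bond order. On the position of the saddle point, the blind forecast that the transition state would be late holds: this is a late transition state.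

One more look at the course of the path. Along the path the bonds change in one stage. For the two bonds to hydrogen, along the path C1-H1 and C2-H1 change together.

The hydrogen itself is next. It begins as H1 with a charge of 0.13 e at the reactant end of the path and becomes H1 with a charge of 0.01 e at the transition state. The carbon it leaves begins as C1 with a charge of -0.12 e at the reactant end of the path and becomes C1 with a charge of 0.13 e at the transition state.

Only the energies remain. A word on bookkeeping: what follows is electronic energy at B3LYP-D3(BJ)/def2-SVP in the gas phase wherever nothing else is named, with each barrier counted from the minimum at the reactant end of the path. From end to end the calculation gives a reaction energy of 20.2 kcal/mol in electronic energy between the minima at the two ends of the path at B3LYP-D3(BJ)/def2-SVP in the gas phase. The climb to the four-membered saddle point comes out as a barrier in electronic energy above the minimum at the reactant end of the path at B3LYP-D3(BJ)/def2-SVP in the gas phase that comes to 96.0 kcal/mol. The blind forecast of 78.0 kcal/mol for the barrier in electronic energy above the minimum at the reactant end of the path at B3LYP-D3(BJ)/def2-SVP in the gas phase was 18.0 kcal/mol too low.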